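Look at the starting molecule with me, `[H]/N=[C:6](\[O:2][CH3:7])[N:9](C)[C:5](C)=O`, and see what sits on the reacting atoms. C6 is the central carbon: it carries an imino nitrogen with its hydrogen, the methoxy oxygen O2 and the nitrogen N9. O2 holds the methyl carbon C7, and H7 is a hydrogen on C7. N9 bears a methyl group and the acetyl carbon C5, which has its own methyl group and a carbonyl oxygen. Count around: H7, C7, O2, C6, N9, C5. The reacting atoms make a ring of six.

What has to happen to reach the products? The bond C5-H7 forms, and C7-H7 breaks. The bond C6-O2 breaks, and N9-C5 breaks as well. In the drawing C7-O2 rises to a double bond, and N9-C6 rises to a double bond too. You end with three fragments: `C=O`, `CN=C=N` and `CC=O`.

What would you guess from the structures alone? A forecaster who saw no number reasoned that four bonds changing in one transition state should cost a good deal of energy. It reasoned that the hydrogen would have to travel like a hydride toward an amide carbonyl carbon, which it thought a reluctant receiver. On the sequence, the forecaster expected the transfer of hydrogen to come first. It argued that C7-H7 should stretch and build carbonyl character at O2 before C6-O2 would let go. The forecaster pictured a stage of hydrogen transfer and then a stage of fragmentation, so it expected a path in two stages. It expected the single transition state to be central on that path.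

Now walk the path. Two conventions before any number. For the energies, the level is B3LYP-D3(BJ)/def2-SVP in the gas phase and the energies are given in electronic energy, unless something else is named; a barrier is counted from the minimum at the reactant end of the path. For the bonds, by bond order is meant the Wiberg bond order in the IAO basis.

Where is the top of the path? The calculation gives that the transition state comes at 48% of the stretch of the path in which the bonds change. Look at all four bonds of the ring right beside that place: at 49% of the stretch of the path in which the bonds change the electronic energy at B3LYP-D3(BJ)/def2-SVP in the gas phase is 76.2 kcal/mol above the minimum at the reactant end of the path, with C5-H7 at 1.29 Å (bond order 0.53), C7-H7 at 1.42 Å (0.37), C6-O2 at 2.16 Å (0.17), N9-C5 at 1.75 Å (0.55). Which of the two bonds around the methoxy group has moved on? At the saddle point C6-O2 is further along than C7-H7 at the transition state. On the sequence: the blind forecast that C7-H7 would change before C6-O2 along the path does not hold: along the path C7-H7 lags behind C6-O2. On the position of the transition state: the forecast that the transition state would be central does not hold: judged by how far the bond changes have come, the transition state is late.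

How high is the climb? The calculation gives a barrier of 76.3 kcal/mol in electronic energy above the minimum at the reactant end of the path at B3LYP-D3(BJ)/def2-SVP in the gas phase. With the second functional on the same geometry it gives a barrier of 84.2 kcal/mol in electronic energy above the minimum at the reactant end of the path at ωB97M-V/def2-TZVP//B3LYP-D3(BJ)/def2-SVP in the gas phase. On the height: the blind forecast of 52.0 kcal/mol for the barrier in electronic energy above the minimum at the reactant end of the path at B3LYP-D3(BJ)/def2-SVP in the gas phase came out 24.3 kcal/mol too low.

And the breaking of the acetyl group from N9, how does it relate to the loss of the hydrogen from C7? Here the calculation finds that along the path C7-H7 and N9-C5 change together. On the shape of the path: the blind forecast that the path would run in two stages does not hold: the path has a single stage.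

Now go to the product end and look at how the three fragments stand to one another there: at 99% of the stretch of the path in which the bonds change the electronic energy at B3LYP-D3(BJ)/def2-SVP in the gas phase is 53.1 kcal/mol above the minimum at the reactant end of the path, with C5-H7 at 1.12 Å (bond order 0.85), C7-H7 at 1.92 Å (0.06), C6-O2 at 2.58 Å (0.01), N9-C5 at 2.31 Å (0.11).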